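`Br[C:5]([CH:1]=[CH2:7])=[CH2:6].NC(=O)[CH:4]=[CH2:8]`

Both reactions join the diene `[CH2:7]=[CH:1][C:5](=[CH2:6])Br`, with bromine on C5, to an alkene that bears an amide group on C4. In the carbamoyl member the alkene is `[CH2:8]=[CH:4]C(N)=O`, and its nitrogen carries two hydrogens; in the dimethylcarbamoyl member it is `[CH2:8]=[CH:4]C(=O)N(C)C`, and two methyl groups stand in their place. Two bonds form, C7-C8 and C6-C4, and the reacting atoms make a ring of six atoms in an endo transition state, with the amide carbonyl group s-cis to the reacting double bond beside it. C4 gains a bond in both members, and the carbonyl carbon stands between C4 and the nitrogen. The methyl groups sit further off, on the nitrogen, and no bond to them changes.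

The forecaster reasoned that the methyl groups would make the nitrogen a stronger donor into the carbonyl. The carbonyl should then pull less on the alkene, and the alkene should be less polarized. The forecaster argued that the methyl groups would also twist the amide group away from the alkene and reduce the conjugation. It expected the carbamoyl member to have the lower barrier, and it judged the difference between the two nitrogens to be a second-order effect on moderate activation.

Energies are given in electronic energy at ωB97M-V/def2-TZVP//B3LYP-D3(BJ)/def2-SVP in the gas phase, unless something else is named, and a barrier is counted from the separated molecules. On the order of the two barriers, the blind forecast that the carbamoyl member would have the lower barrier does not hold: the barrier in electronic energy above the separated molecules at ωB97M-V/def2-TZVP//B3LYP-D3(BJ)/def2-SVP in the gas phase for the carbamoyl member, 17.8 kcal/mol, is higher than that for the dimethylcarbamoyl member, 16.1 kcal/mol. The blind forecast of 1.5 kcal/mol for the gap by which the carbamoyl member would lie below the other, both barriers taken in electronic energy above the separated molecules at ωB97M-V/def2-TZVP//B3LYP-D3(BJ)/def2-SVP in the gas phase, came out 3.2 kcal/mol too large. In the calculation, the barrier in electronic energy above the separated molecules at ωB97M-V/def2-TZVP//B3LYP-D3(BJ)/def2-SVP in the gas phase of the dimethylcarbamoyl member lies 1.7 kcal/mol below that of the carbamoyl member.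

The varied group stands on C4. The bond that closes at C4 is C6-C4, and the other new bond is C7-C8. By bond order is meant the Wiberg bond order in the IAO basis, by charge the IAO charge, at B3LYP-D3(BJ)/def2-SVP. For these bonds and the carbons at their ends, the two members are about the same in the share of its change in bond order that C7-C8 has made, the share of its change in bond order that C6-C4 has made, the charge on C7, the charge on C6, the charge on C8 and the charge on C4, all at the transition state. Along the path, the transition state is early in both members. The step ends at the six-membered rings `NC(=O)[C@@H]1CCC=C(Br)C1` and `CN(C)C(=O)[C@@H]1CCC=C(Br)C1`, and the reaction energy in electronic energy between the separate, relaxed molecules of the two sides at ωB97M-V/def2-TZVP//B3LYP-D3(BJ)/def2-SVP in the gas phase for the carbamoyl member, -48.4 kcal/mol, and that for the dimethylcarbamoyl member, -49.2 kcal/mol, are about the same. The pair of barriers from the method behind the geometries closes the comparison: the barrier in electronic energy above the separated molecules at B3LYP-D3(BJ)/def2-SVP in the gas phase for the dimethylcarbamoyl member, 9.1 kcal/mol, is lower than that for the carbamoyl member, 11.0 kcal/mol.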